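`C/[N:9]=[CH:4]/[CH:2]=[CH:7]\[O:5][C:6](=O)c1ccc([N+](=O)[O-])cc1>>C[N:9](/[CH:4]=[CH:2]\[CH:7]=[O:5])[C:6](=O)c1ccc([N+](=O)[O-])cc1`

`COc1ccc([C:6](=O)[O:5]/[CH:7]=[CH:2]\[CH:4]=[N:9]\C)cc1>>COc1ccc([C:6](=O)[N:9](C)/[CH:4]=[CH:2]\[CH:7]=[O:5])cc1`

Each of the two reactions drawn here, read from left to right, is a 1,5-shift of an acyl group from oxygen to nitrogen.

The reacting chain is the same in both reactions. A methyl group sits on N9, and a double bond joins N9 to C4. C4 is bonded to C2, a double bond joins C2 to C7, and C7 is bonded to O5. O5 carries the acyl carbon C6, which bears a carbonyl oxygen and a benzene ring. Each reactant is an imine at N9 and an enol ester at O5. In the 4-nitrophenyl member and in the 4-methoxyphenyl member alike, the N9-C6 bond forms and the O5-C6 bond breaks, and the acyl group ends up on N9. Along the chain, C4-C2 rises to a double bond and C7-O5 rises to a double bond. N9-C4 drops to a single bond, and C2-C7 drops to a single bond. The one group that is changed is the aryl group on C6, the atom that gains the bond to N9 and loses the bond to O5. The 4-nitrophenyl member has a nitro group on this ring, and the 4-methoxyphenyl member has a methoxy group; each stands on the ring carbon opposite the one bonded to C6. Each product is a tertiary amide, with the methyl group, C6 and C4 on N9. C7 and O5 form an aldehyde group at the other end of the chain.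

The numbers compared are electronic energies in the gas phase; no lower barrier is named where the two lie within 1.0 kcal/mol; both members' barriers are counted from the reactant at its lowest located minimum; the geometries come from B3LYP-D3(BJ)/def2-SVP for both levels.

At B3LYP-D3(BJ)/def2-SVP, the 4-nitrophenyl member has a barrier of 11.0 kcal/mol and the 4-methoxyphenyl member one of 13.1 kcal/mol; the 4-nitrophenyl member's is the lower by 2.1 kcal/mol.

The barriers at ωB97M-V/def2-TZVP are 12.7 kcal/mol for the 4-nitrophenyl member and 13.9 kcal/mol for the 4-methoxyphenyl member; the 4-nitrophenyl member's is the lower by 1.2 kcal/mol.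

The 4-nitrophenyl member's barrier moves by +1.7 kcal/mol from B3LYP-D3(BJ)/def2-SVP to ωB97M-V/def2-TZVP, the 4-methoxyphenyl member's by +0.8 kcal/mol; the gap, the 4-methoxyphenyl member's barrier less the 4-nitrophenyl member's, goes from +2.1 kcal/mol to +1.2 kcal/mol: a move of 0.9 kcal/mol.

For the 171 pairs counted in this class, which 150 reactions make up, a gap moves by 0.5 kcal/mol in the median where a barrier moves by 2.8 kcal/mol (sizes alone), and by 1.2 kcal/mol or less in eight pairs of ten; 104 of the pairs have a gap that is called at B3LYP-D3(BJ)/def2-SVP: at ωB97M-V/def2-TZVP the order is kept in 94 of these, turned round in none and too close to call in 10; this pair is one of those counted.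

As for a further pair of this class, what the gap is at B3LYP-D3(BJ)/def2-SVP serves as the estimate at ωB97M-V/def2-TZVP, and 1.2 kcal/mol is what eight of ten keep within; against a gap's 0.5 kcal/mol, a barrier's own median move is 2.8 kcal/mol: twice as much or more; none of these numbers says how accurate either level is.

The gap of this pair moves by 0.9 kcal/mol, which lies within the 1.2 kcal/mol of eight in ten; and the order stands: the lower barrier is the 4-nitrophenyl member's at B3LYP-D3(BJ)/def2-SVP and at ωB97M-V/def2-TZVP.

How often such an estimate holds was counted on some computed cases of the class; for further cases it may hold less often.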